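Read as drawn, the case turns on four atoms and the groups they carry. One partner is `C[C:7]#[N+:9][CH2-:1]`: C1 is a methylene end with a formal negative charge, N9 bears the formal positive charge, and C7 carries a methyl group. The other partner is `C/[CH:2]=[CH:6]\C1CCC1`: C2 carries a methyl group, C6 carries a cyclobutyl group, and the two carbons are joined by a cis double bond.

The fork lies in which end of one partner meets which carbon of the other. On path 2, drawn as `C[C:7]#[N+:9][CH2-:1].C/[CH:2]=[CH:6]\C1CCC1>>C[C:7]1=[N:9][CH2:1][C@H:2](C)[C@@H:6]1C1CCC1`, C7-C6 and C1-C2 form, and the product is `CC1=NC[C@H](C)[C@@H]1C1CCC1`. On path 1, drawn as `C[C:7]#[N+:9][CH2-:1].C/[CH:2]=[CH:6]\C1CCC1>>C[C:7]1=[N:9][CH2:1][C@@H:6](C2CCC2)[C@H:2]1C`, C7-C2 and C1-C6 form, and the product is `C[C:7]1=[N:9][CH2:1][C@@H:6](C2CCC2)[C@H:2]1C`. Both products hold a five-membered ring with one nitrogen. On either path, C2-C6 drops to a single bond and C7-N9 drops to a double bond. The carbon with the methyl group, C7, is thus bonded to the cyclobutyl-bearing C6 on path 2 and to the methyl-bearing C2 on path 1.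

The forecaster reasoned that the methyl and cyclobutyl groups would act alike on the double bond, and that the electronic bias between the two orientations should be weak. It reasoned that the cyclobutyl group would take up much more room than the methyl group. The forecaster expected that on path 2 the cyclobutyl group on C6 would press on the methyl group on C7. Path 1 would keep those two groups apart, with C6 going to the small methylene end. The forecaster expected that path 1 would have the lower barrier.

Unless something else is named, an energy here is an electronic energy at ωB97M-V/def2-TZVP on geometries from B3LYP-D3(BJ)/def2-SVP in the gas phase and a barrier is counted from the separated molecules. The blind forecast that path 1 would have the lower barrier does not hold: the barrier in electronic energy above the separated molecules at ωB97M-V/def2-TZVP//B3LYP-D3(BJ)/def2-SVP in the gas phase on path 2, 7.6 kcal/mol, and that on path 1, 7.8 kcal/mol, are about the same. In the calculation, the barrier in electronic energy above the separated molecules at ωB97M-V/def2-TZVP//B3LYP-D3(BJ)/def2-SVP in the gas phase of path 1 and that of path 2 lie 0.2 kcal/mol apart, which counts as about the same. Path 2 and path 1 lie too close to name a winner.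

For the transition states that come next, bond orders are Wiberg bond orders in the IAO basis, at B3LYP-D3(BJ)/def2-SVP. How far have the new bonds come at each one? Begin with the two new contacts of the route through C7-C6: C7-C6 at the transition state of path 2, 2.45 Å, and C1-C2, 2.47 Å, are about the same. In bond order, C7-C6 has made 23% of its change in bond order at the transition state of path 2, and C1-C2 has made 25% of its change in bond order. C1-C2 and C7-C6 are about equally far along at the transition state of path 2.

The route through C7-C2 has its own pair of contacts: C7-C2 at the transition state of path 1, 2.41 Å, is shorter than C1-C6, 2.53 Å. By the bond-order count, C7-C2 has made 24% of its change in bond order at the transition state of path 1, and C1-C6 has made 23% of its change in bond order. At the transition state of path 1, C7-C2 and C1-C6 are about equally far along. Seen across the two routes, the transition state is early in both paths.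

The calculation that supplied the geometries carries barriers of its own, and there the barrier in electronic energy above the separated molecules at B3LYP-D3(BJ)/def2-SVP in the gas phase on path 2, 4.8 kcal/mol, and that on path 1, 4.9 kcal/mol, are about the same. Last come the two products, and for them the reaction energy in electronic energy between the separate, relaxed molecules of the two sides at ωB97M-V/def2-TZVP//B3LYP-D3(BJ)/def2-SVP in the gas phase on path 2, -77.7 kcal/mol, and that on path 1, -77.6 kcal/mol, are about the same.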